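Which groups sit on or next to the reacting atoms in `CCOC(=O)[C:4]1=[C:6](C(F)(F)F)[C@H:8]2CC[C@@H:3]1[C:7]2=[O:1]>>CCOC(=O)[C:4]1=[CH:3]CC[CH:8]=[C:6]1C(F)(F)F.[C-:7]#[O+:1]`? C4 carries the ethyl ester group through its carbonyl carbon, and C6 carries the trifluoromethyl group; these two atoms share the one carbon-carbon double bond of the reactant. C3 and C8 each carry one hydrogen and one methylene group. C3 is bonded to C4, and C8 to C6. C7 carries O1 as the ketone oxygen and is bonded to C3 and C8.

As drawn, from left to right, this step is a cheletropic loss of carbon monoxide from a cyclic ketone to a diene.

What is the skeleton of `CCOC(=O)[C:4]1=[C:6](C(F)(F)F)[C@H:8]2CC[C@@H:3]1[C:7]2=[O:1]`? A six-membered carbon ring runs through C3, C4, C6, C8 and the two methylene groups. C7 spans this ring as a bridge of a single atom between C3 and C8, so the molecule is bicyclic, with two five-membered rings sharing that bridge: one holds C4 and C6, the other the two methylene groups. C3 and C8 are the bridgeheads and the two stereocentres of the drawing.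

Which bonds change between these atoms? C8-C7 breaks and C3-C7 breaks, which takes the bridge out of the molecule whole, with O1 on C7. C7-O1, a double bond in the ketone, rises to a triple bond. C6-C4 drops to a single bond. C8-C6 rises to a double bond, and C4-C3 rises to a double bond.

What is new in the products? The diene `CCOC(=O)[C:4]1=[CH:3]CC[CH:8]=[C:6]1C(F)(F)F` has a ring of six carbons with two double bonds, joined through C6-C4, the ester and trifluoromethyl groups on its two inner carbons and one hydrogen on each outer carbon. Beside it stands carbon monoxide, `[C-]#[O+]`.

Geometries from B3LYP-D3(BJ)/def2-SVP; on them electronic energies in the gas phase, barriers from the reactant at its lowest located minimum. This step's barrier is 32.0 kcal/mol at B3LYP-D3(BJ)/def2-SVP and 29.7 kcal/mol at B3LYP-D3(BJ)/def2-TZVP: it moves by -2.3 kcal/mol. Of its class 378 steps are computed alike: for them that move has a median of -3.5 kcal/mol, and eight of ten lie between -4.0 kcal/mol and -2.7 kcal/mol: this step lies over the upper end of that span. What to allow for on a next step of this class computed alike: 0.8 kcal/mol around the barrier at B3LYP-D3(BJ)/def2-SVP with the class's median added, as in eight of ten or more of these steps. Tried on this step: 28.5 kcal/mol expected, 29.7 kcal/mol found at B3LYP-D3(BJ)/def2-TZVP: off by 1.2 kcal/mol, outside the allowance.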